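You keep saying "the barrier" of this step, but how many different numbers can that one word stand for?

Start with the groups at the reacting atoms in `Fc1ccc([N:9]=[N+:6]=[N-:3])cc1.CC(=O)[C:7](C)=[CH2:2]>>CC(=O)[C@@:7]1(C)[N:3]=[N:6][N:9](c2ccc(F)cc2)[CH2:2]1`. N9 carries the fluorophenyl ring, N6 is the central nitrogen of the azide group, and N3 is its terminal nitrogen. C7 carries a methyl group and an acetyl group, while C2 is a bare methylene end.

The step drawn here, read from left to right, is a 1,3-dipolar cycloaddition of an azide to an alkene.

Two bonds form, N9-C2 and N3-C7, so a ring of five atoms closes. C2-C7 drops to a single bond. N9-N6 drops to a single bond as well.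

What should the climb cost, judged from these structures alone? The forecaster reasoned that the methyl and acetyl groups on C7 would both hinder the forming N3-C7 bond. It reasoned that the fluorophenyl group would make N9 less nucleophilic than in an alkyl azide. The barrier should then sit somewhat above that of a simple terminal alkene. The forecaster expected the s-cis arrangement to keep the acetyl group conjugated with the double bond and to ease the climb. It expected the same arrangement to bring the acetyl group into contact with the azide.

And the energy of the whole step? The forecaster reasoned that two pi bonds would be traded for two sigma bonds in a five-membered ring. It expected a clearly negative reaction energy. It expected the quaternary centre and the acetyl group to erode that gain slightly.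

Now to your question, and first the convention: what follows is electronic energy at ωB97M-V/def2-TZVP on geometries from B3LYP-D3(BJ)/def2-SVP in the gas phase, with each barrier counted from the separated molecules, wherever nothing else is named.

The starting value is a barrier that comes to 17.9 kcal/mol above the separated molecules, in electronic energy at ωB97M-V/def2-TZVP//B3LYP-D3(BJ)/def2-SVP in the gas phase.

The blind forecast of 19.0 kcal/mol for the barrier in electronic energy above the separated molecules at ωB97M-V/def2-TZVP//B3LYP-D3(BJ)/def2-SVP in the gas phase lies 1.1 kcal/mol over the calculated value and counts as a hit.

All the values that come next describe one and the same saddle point. Zero-point energy comes first, and it gives a barrier that comes to 18.8 kcal/mol above the separated molecules, in electronic energy with zero-point energy at ωB97M-V/def2-TZVP//B3LYP-D3(BJ)/def2-SVP in the gas phase.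

The enthalpy of activation is the climb to the saddle point with zero-point energy, thermal motion and the pressure-volume term all included. Next in line is a barrier that comes to 18.4 kcal/mol above the separated molecules, in enthalpy at ωB97M-V/def2-TZVP//B3LYP-D3(BJ)/def2-SVP in the gas phase.

The step then stands at a barrier that comes to 31.2 kcal/mol above the separated molecules, in free energy (harmonic, 1 atm) at ωB97M-V/def2-TZVP//B3LYP-D3(BJ)/def2-SVP in the gas phase.

At B3LYP-D3(BJ)/def2-SVP in the gas phase, free energy (harmonic, 1 atm) in place of electronic energy raises the barrier, counted from the separated molecules, by 13.3 kcal/mol.

A new treatment of the low modes yields a barrier that comes to 32.5 kcal/mol above the separated molecules, in free energy (low modes after Grimme, 1 atm) at ωB97M-V/def2-TZVP//B3LYP-D3(BJ)/def2-SVP in the gas phase.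

With the standard state changed, the harmonic treatment gives a barrier that comes to 29.3 kcal/mol above the separated molecules, in free energy (harmonic, 1 M) at ωB97M-V/def2-TZVP//B3LYP-D3(BJ)/def2-SVP in the gas phase.

The low-mode treatment then gives a barrier that comes to 30.6 kcal/mol above the separated molecules, in free energy (low modes after Grimme, 1 M) at ωB97M-V/def2-TZVP//B3LYP-D3(BJ)/def2-SVP in the gas phase.

So much for the climb; now for where the step leads. The path has a reaction energy of -20.5 kcal/mol between the minima at the two ends of the path, in electronic energy at B3LYP-D3(BJ)/def2-SVP in the gas phase.

It also has a reaction energy of -25.4 kcal/mol between the minima at the two ends of the path, in electronic energy at ωB97M-V/def2-TZVP//B3LYP-D3(BJ)/def2-SVP in the gas phase.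

The two sides show a reaction energy of -29.8 kcal/mol between the separate, relaxed molecules of the two sides, in electronic energy at ωB97M-V/def2-TZVP//B3LYP-D3(BJ)/def2-SVP in the gas phase.

The blind forecast of -24.0 kcal/mol for the reaction energy in electronic energy between the separate, relaxed molecules of the two sides at ωB97M-V/def2-TZVP//B3LYP-D3(BJ)/def2-SVP in the gas phase lies 5.8 kcal/mol over the calculated value.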